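The bond to make in `CC(C)[C:8]([C-:6](C(F)(F)F)[N+:5](C)=[CH2:9])=[O:1]>>CC(C)[C:8]1=[C:6](C(F)(F)F)[N:5](C)[CH2:9][O:1]1` is C9-O1, and as drawn no bond breaks outright. Reading the left side, C6 carries the formal negative charge and the trifluoromethyl group. N5 carries the formal positive charge, a methyl group and the methylene end C9. C8 is the carbonyl carbon, with O1 and an isopropyl group on it. On the right, N5-C9 drops to a single bond, C8-O1 drops to a single bond, and C6-C8 rises to a double bond. The formal charges are gone, and O1, C8, C6, N5 and C9 make up a ring of five atoms. The step drawn here, read from left to right, is a ring closure of an acyl azomethine ylide to a 4-oxazoline.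

The saddle point and the minima on both sides were optimised at B3LYP-D3(BJ)/def2-SVP in the gas phase. Every other level here is a single point on those structures. That leaves three plain questions for anyone planning around this ring closure. How high is the barrier? How much energy does the closure give back? How far do those two numbers differ from level to level?

Unless something else is named, an energy here is an electronic energy at B3LYP-D3(BJ)/def2-SVP in the gas phase and a barrier is counted from the reactant at its lowest located minimum. At the level of the optimisation, the ring closure needs a barrier of 3.4 kcal/mol in electronic energy above the reactant at its lowest located minimum at B3LYP-D3(BJ)/def2-SVP in the gas phase. For the step as a whole, the calculation arrives at a reaction energy that comes to -10.9 kcal/mol in electronic energy between the reactant and the product, each at its lowest located minimum at B3LYP-D3(BJ)/def2-SVP in the gas phase.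

The simplest change is to strip off the dispersion term. That leaves a barrier of 3.7 kcal/mol in electronic energy above the reactant at its lowest located minimum at B3LYP/def2-SVP//B3LYP-D3(BJ)/def2-SVP in the gas phase. The end points of the step then stand at a reaction energy that comes to -11.7 kcal/mol in electronic energy between the reactant and the product, each at its lowest located minimum at B3LYP/def2-SVP//B3LYP-D3(BJ)/def2-SVP in the gas phase. At B3LYP-D3(BJ)/def2-SVP, in electronic energy, the D3(BJ) dispersion term moves the barrier, counted from the reactant at its lowest located minimum, by 0.3 kcal/mol: the two values count as about the same.

Now put the dispersion term back and swap only the basis set. The closure then shows a barrier of 2.6 kcal/mol in electronic energy above the reactant at its lowest located minimum at B3LYP-D3(BJ)/def2-TZVP//B3LYP-D3(BJ)/def2-SVP in the gas phase. Between the two end points lies a reaction energy that comes to -11.0 kcal/mol in electronic energy between the reactant and the product, each at its lowest located minimum at B3LYP-D3(BJ)/def2-TZVP//B3LYP-D3(BJ)/def2-SVP in the gas phase. In electronic energy in the gas phase, the change from B3LYP-D3(BJ)/def2-SVP to B3LYP-D3(BJ)/def2-TZVP//B3LYP-D3(BJ)/def2-SVP moves the barrier, counted from the reactant at its lowest located minimum, by 0.8 kcal/mol: the two values count as about the same.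

Two levels remain, and each changes the functional and the basis set at once. With the first of them, the computed closure has a barrier of 4.2 kcal/mol in electronic energy above the reactant at its lowest located minimum at M06-2X/6-311+G(d,p)//B3LYP-D3(BJ)/def2-SVP in the gas phase, and the step as a whole has a reaction energy that comes to -15.7 kcal/mol in electronic energy between the reactant and the product, each at its lowest located minimum at M06-2X/6-311+G(d,p)//B3LYP-D3(BJ)/def2-SVP in the gas phase. In electronic energy in the gas phase, the change from B3LYP-D3(BJ)/def2-SVP to M06-2X/6-311+G(d,p)//B3LYP-D3(BJ)/def2-SVP moves the barrier, counted from the reactant at its lowest located minimum, by 0.8 kcal/mol: the two values count as about the same.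

With the last one, the ring closure comes with a barrier of 1.4 kcal/mol in electronic energy above the reactant at its lowest located minimum at PBE0-D3(BJ)/def2-TZVP//B3LYP-D3(BJ)/def2-SVP in the gas phase, and the whole step comes with a reaction energy that comes to -16.6 kcal/mol in electronic energy between the reactant and the product, each at its lowest located minimum at PBE0-D3(BJ)/def2-TZVP//B3LYP-D3(BJ)/def2-SVP in the gas phase. In electronic energy in the gas phase, the change from B3LYP-D3(BJ)/def2-SVP to PBE0-D3(BJ)/def2-TZVP//B3LYP-D3(BJ)/def2-SVP lowers the barrier, counted from the reactant at its lowest located minimum, by 2.0 kcal/mol.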